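`COC(=O)C[N+:7]([BH-:9](C)C)=[C:1](C)C`

Begin with two bonds, H9-C1 and B9-H9, and read them off the drawn step: `COC(=O)C[N+:7]([BH-:9](C)C)=[C:1](C)C>>COC(=O)C[N:7]([B:9](C)C)[CH:1](C)C`. H9-C1 has to form and B9-H9 has to break. The step drawn here, read from left to right, is a hydride shift from boron to carbon in the Lewis adduct of a borane and an imine. The step starts from the Lewis adduct of the borane and the imine, and the B-N bond stays; the saddle point and the path are computed here for that adduct alone, in the gas phase.

What sits on the reacting atoms? B9 carries two methyl groups beside H9, and C1 carries two methyl groups of its own. N7 joins B9 to C1, and its third substituent is a methylene that leads on to the ester group. As drawn, N7 bears a formal plus charge and B9 a formal minus charge, and the product drawing shows neither. C1-N7 drops to a single bond in that drawing, where C1 holds the former H9 and its two methyl groups beside N7.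

Now you have questions to put to the saddle point. How long are the two reacting bonds there? The optimised structure has 1.90 Å for H9-C1 and 1.27 Å for B9-H9 at the transition state. Set those beside the ends of the path, with B9-H9 at 1.22 Å at the reactant end of the path and H9-C1 at 1.10 Å at the product end of the path.

Next, how much of the bond change has been made at that point? Charges are IAO charges and bond orders are Wiberg bond orders in the IAO basis, at B3LYP-D3(BJ)/def2-SVP. At the saddle point you find an H9-C1 bond order of 0.12 at the transition state and a B9-H9 bond order of 0.76. The two forming and breaking bonds have made 16% of their change in bond order on average, and the saddle point is early.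

And what about the two bonds around N7? The same structure has a C1-N7 bond order of 1.37 at the transition state and a B9-N7 bond order of 0.65. Along the path the bonds change in one stage.

What charge does H9 carry on its way across? You can compare a charge of -0.06 e on H9 at the reactant end of the path with a charge of -0.02 e on H9 at the transition state.

Only now turn to the energy. The setting, unless another is named: electronic energy, ωB97M-V/def2-TZVP//B3LYP-D3(BJ)/def2-SVP, the gas phase, with a barrier measured from the minimum at the reactant end of the path. How high is the climb? The calculation puts it at a barrier of 23.7 kcal/mol in electronic energy above the minimum at the reactant end of the path at ωB97M-V/def2-TZVP//B3LYP-D3(BJ)/def2-SVP in the gas phase. And where does the step end? It closes with a reaction energy that comes to -30.6 kcal/mol in electronic energy between the minima at the two ends of the path at ωB97M-V/def2-TZVP//B3LYP-D3(BJ)/def2-SVP in the gas phase.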